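`C[C:8](C)=[NH:7].C[C:3](N)=[O:6]`

Four atoms carry all the change in this step: C3 and O6 of the amide `CC(N)=O`, C8 and N7 of the imine `CC(C)=N`, and at the saddle point these reacting atoms close up into a ring of four. Written with labels, the reaction is `C[C:8](C)=[NH:7].C[C:3](N)=[O:6]>>C[C:3]1(N)[O:6][C:8](C)(C)[NH:7]1`. The carbonyl carbon C3 holds a methyl and an amino group, and C8 holds two methyl groups. The C3-N7 bond forms and the O6-C8 bond forms. In the same step C3-O6 drops to a single bond and C8-N7 drops to a single bond. The product `C[C:8]1(C)[NH:7][C:3](C)(N)[O:6]1` keeps the amino group and one methyl on C3 and both methyls on C8.

For anyone planning around such a step, the number that matters is the height of the barrier, and a barrier always belongs to some level of theory. The saddle point and the minima on both sides of it were optimised at B3LYP-D3(BJ)/def2-SVP in the gas phase; the other levels are single points on those structures. How much does the barrier move when the level is changed? Which way does each change go?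

A word on conventions comes in here: unless something else is named, an energy here is an electronic energy at B3LYP-D3(BJ)/def2-SVP in the gas phase, and a barrier is counted from the separated molecules.

Take the shifts one level at a time. Going from B3LYP-D3(BJ)/def2-SVP to B3LYP/def2-SVP//B3LYP-D3(BJ)/def2-SVP, in electronic energy in the gas phase, raises the barrier, counted from the separated molecules, by 6.0 kcal/mol. For the next level, going from B3LYP-D3(BJ)/def2-SVP to ωB97M-V/def2-TZVP//B3LYP-D3(BJ)/def2-SVP, in electronic energy in the gas phase, raises the barrier, counted from the separated molecules, by 1.3 kcal/mol.

Now the barriers themselves, starting with the level of the geometry. The two separate molecules face a 44.8 kcal/mol barrier in electronic energy above the separated molecules at B3LYP-D3(BJ)/def2-SVP in the gas phase. The second level in the series gives a 50.8 kcal/mol barrier in electronic energy above the separated molecules at B3LYP/def2-SVP//B3LYP-D3(BJ)/def2-SVP in the gas phase. The third comes out with a 46.1 kcal/mol barrier in electronic energy above the separated molecules at ωB97M-V/def2-TZVP//B3LYP-D3(BJ)/def2-SVP in the gas phase.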